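Start with the two molecules as drawn. The furan `Cl[c:1]1[cH:7][cH:5][cH:3]o1` carries a chlorine on C1, the ring carbon next to the oxygen; C3, on the other side of that oxygen, bears only a hydrogen, as do C5 and C7 between them. The partner `C=CC(=O)[CH:2]=[CH2:9]` is a ketone with a vinyl group on each side of the carbonyl group. One vinyl group reacts: C2 sits directly on the carbonyl carbon and C9 is the free methylene end. The other vinyl group is carried through untouched.

In the product `C=CC(=O)[C@H:2]1[CH2:9][C@:1]2(Cl)[CH:7]=[CH:5][C@H:3]1O2` two new bonds appear: C1-C9 forms and C3-C2 forms. The chlorine-bearing carbon is thus joined to the methylene end, and the acyl-bearing C2 to C3. Inside the old furan, C1-C7 drops to a single bond, C5-C3 drops to a single bond, and C7-C5 rises to a double bond. C9-C2 drops to a single bond. The oxygen ends up as a bridge between C1 and C3. At the saddle point the reacting atoms form a ring of six atoms, and the located arrangement is exo, with the enone s-cis.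

How high is the barrier for this step, and how does the number depend on the level chosen for the energy? One convention comes before any energy: unless something else is named, an energy here is an electronic energy at B3LYP-D3(BJ)/def2-SVP in the gas phase, and a barrier is counted from the separated molecules. The saddle point and the minima on both sides were optimised at that level, where the step has a barrier in electronic energy above the separated molecules at B3LYP-D3(BJ)/def2-SVP in the gas phase that comes to 13.5 kcal/mol.

What do the other levels give for these same structures? The energy evaluation yields a barrier in electronic energy above the separated molecules at B3LYP/6-31G(d)//B3LYP-D3(BJ)/def2-SVP in the gas phase that comes to 21.6 kcal/mol. Next comes a barrier in electronic energy above the separated molecules at B3LYP/def2-SVP//B3LYP-D3(BJ)/def2-SVP in the gas phase that comes to 22.3 kcal/mol. Then there is a barrier in electronic energy above the separated molecules at B3LYP-D3(BJ)/def2-TZVP//B3LYP-D3(BJ)/def2-SVP in the gas phase that comes to 16.9 kcal/mol. The remaining level returns a barrier in electronic energy above the separated molecules at M06-2X/6-311+G(d,p)//B3LYP-D3(BJ)/def2-SVP in the gas phase that comes to 14.7 kcal/mol.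

Now the differences against the level of the geometries, in the same order. Going from B3LYP-D3(BJ)/def2-SVP to B3LYP/6-31G(d)//B3LYP-D3(BJ)/def2-SVP, in electronic energy in the gas phase, raises the barrier, counted from the separated molecules, by 8.1 kcal/mol. Going from B3LYP-D3(BJ)/def2-SVP to B3LYP/def2-SVP//B3LYP-D3(BJ)/def2-SVP, in electronic energy in the gas phase, raises the barrier, counted from the separated molecules, by 8.8 kcal/mol. Going from B3LYP-D3(BJ)/def2-SVP to B3LYP-D3(BJ)/def2-TZVP//B3LYP-D3(BJ)/def2-SVP, in electronic energy in the gas phase, raises the barrier, counted from the separated molecules, by 3.4 kcal/mol. Going from B3LYP-D3(BJ)/def2-SVP to M06-2X/6-311+G(d,p)//B3LYP-D3(BJ)/def2-SVP, in electronic energy in the gas phase, raises the barrier, counted from the separated molecules, by 1.2 kcal/mol.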